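I look at the drawing first: `C[Se@:9](=[O:3])[CH2:2]/[CH:1]=[CH:6]/c1ccc(C#N)cc1>>C[Se:9][O:3][C@H:6](c1ccc(C#N)cc1)[CH:1]=[CH2:2]`. Se9 carries a methyl group, the oxygen O3 and the methylene carbon C2. C1 sits between C2 and C6. C6 carries an aryl ring with a cyano group at its para position.

I commit to the bonds. C6-O3 forms. C2-Se9 breaks. C1-C2 rises to a double bond. C6-C1 drops to a single bond. Se9-O3 drops to a single bond. O3, Se9, C2, C1 and C6 form a ring of five atoms at the transition state.

As drawn, from left to right, this step is a [2,3]-sigmatropic rearrangement of an allylic sulfoxide or selenoxide (the Mislow-Evans type).

What would the structures lead one to expect? The forecaster reasoned that the oxygen was nucleophilic. The forecaster thought the selenium-carbon bond was long and weak. It reasoned that the selenium-oxygen linkage would give up its character willingly. The aryl ring was expected to help at C6, with the cyano group blunting that help. The forecaster concluded that the shift would run readily. A strong new carbon-oxygen bond was expected to pay for the weak bond lost. The forecaster argued that trading the conjugated internal alkene for a terminal vinyl group would cost something. It concluded that the step would still run clearly downhill.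

Now I need an energy. Here the level is ωB97M-V/def2-TZVP//B3LYP-D3(BJ)/def2-SVP in the gas phase, energies are told in electronic energy and a barrier is measured from the reactant at its lowest located minimum, save where something else is named. The calculation gives a barrier of 16.2 kcal/mol above the reactant at its lowest located minimum, in electronic energy at ωB97M-V/def2-TZVP//B3LYP-D3(BJ)/def2-SVP in the gas phase. The blind forecast of 15.0 kcal/mol for the barrier in electronic energy above the reactant at its lowest located minimum at ωB97M-V/def2-TZVP//B3LYP-D3(BJ)/def2-SVP in the gas phase lies 1.2 kcal/mol under the calculated value and counts as a hit.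

I go through the kinds of energy in turn. Zero-point energy brings a barrier of 15.6 kcal/mol above the reactant at its lowest located minimum, in electronic energy with zero-point energy at ωB97M-V/def2-TZVP//B3LYP-D3(BJ)/def2-SVP in the gas phase. Enthalpy brings a barrier of 15.3 kcal/mol above the reactant at its lowest located minimum, in enthalpy at ωB97M-V/def2-TZVP//B3LYP-D3(BJ)/def2-SVP in the gas phase. Free energy comes to a barrier of 16.3 kcal/mol above the reactant at its lowest located minimum, in free energy (harmonic, 1 atm) at ωB97M-V/def2-TZVP//B3LYP-D3(BJ)/def2-SVP in the gas phase.

Then the soft vibrations. The treatment of low modes after Grimme places each vibration's entropy between that of a harmonic oscillator and that of a free rotor, the softer the vibration the closer to the rotor, while zero-point energy and enthalpy stay harmonic. That treatment yields a barrier of 16.0 kcal/mol above the reactant at its lowest located minimum, in free energy (low modes after Grimme, 1 atm) at ωB97M-V/def2-TZVP//B3LYP-D3(BJ)/def2-SVP in the gas phase.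

Now the standard state. The harmonic treatment yields a barrier of 16.3 kcal/mol above the reactant at its lowest located minimum, in free energy (harmonic, 1 M) at ωB97M-V/def2-TZVP//B3LYP-D3(BJ)/def2-SVP in the gas phase. The treatment of low modes yields a barrier of 16.0 kcal/mol above the reactant at its lowest located minimum, in free energy (low modes after Grimme, 1 M) at ωB97M-V/def2-TZVP//B3LYP-D3(BJ)/def2-SVP in the gas phase.

I keep the geometries and change the level. The barrier in electronic energy above the reactant at its lowest located minimum in the gas phase, always with the saddle point and the minima on both sides as optimised at B3LYP-D3(BJ)/def2-SVP, comes to 8.2 kcal/mol at B3LYP-D3(BJ)/def2-SVP, 9.6 kcal/mol at B3LYP/6-31G(d), 14.8 kcal/mol at ωB97X-D/def2-SVP and 16.2 kcal/mol at ωB97M-V/def2-TZVP. I set each against the geometry's own level. Going from B3LYP-D3(BJ)/def2-SVP to B3LYP/6-31G(d)//B3LYP-D3(BJ)/def2-SVP, in electronic energy in the gas phase, raises the barrier, counted from the reactant at its lowest located minimum, by 1.4 kcal/mol. Then, going from B3LYP-D3(BJ)/def2-SVP to ωB97X-D/def2-SVP//B3LYP-D3(BJ)/def2-SVP, in electronic energy in the gas phase, raises the barrier, counted from the reactant at its lowest located minimum, by 6.6 kcal/mol.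

Last come the solvents. I take one first. At B3LYP-D3(BJ)/def2-SVP, in electronic energy, a conductor-like polarizable continuum model of toluene in place of the gas phase raises the barrier, counted from the reactant at its lowest located minimum, by 1.9 kcal/mol. At B3LYP-D3(BJ)/def2-SVP, in electronic energy, the SMD (solvation model based on density) continuum model of toluene in place of the gas phase raises the barrier, counted from the reactant at its lowest located minimum, by 2.1 kcal/mol. Then the other solvent. At B3LYP-D3(BJ)/def2-SVP, in electronic energy, a conductor-like polarizable continuum model of acetonitrile in place of the gas phase raises the barrier, counted from the reactant at its lowest located minimum, by 3.6 kcal/mol. At B3LYP-D3(BJ)/def2-SVP, in electronic energy, the SMD (solvation model based on density) continuum model of acetonitrile in place of the gas phase raises the barrier, counted from the reactant at its lowest located minimum, by 4.0 kcal/mol.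

Where does the step lead? The path ends with a reaction energy of -13.7 kcal/mol between the minima at the two ends of the path, in electronic energy at B3LYP-D3(BJ)/def2-SVP in the gas phase. The calculation shows a reaction energy of -12.6 kcal/mol between the minima at the two ends of the path, in electronic energy at ωB97M-V/def2-TZVP//B3LYP-D3(BJ)/def2-SVP in the gas phase. The two species show a reaction energy of -12.6 kcal/mol between the reactant and the product, each at its lowest located minimum, in electronic energy at ωB97M-V/def2-TZVP//B3LYP-D3(BJ)/def2-SVP in the gas phase. The blind forecast of -10.0 kcal/mol for the reaction energy in electronic energy between the reactant and the product, each at its lowest located minimum at ωB97M-V/def2-TZVP//B3LYP-D3(BJ)/def2-SVP in the gas phase lies 2.6 kcal/mol over the calculated value.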